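A: Start with the drawing. The reactant is `C=C(C)[N+:8](N)([O-:7])[CH2:4]O`. N8 carries a formal positive charge and four substituents: an isopropenyl group, an amino group, the oxide oxygen O7 with its formal negative charge, and the methylene carbon C4.

B: And C4 itself?

A: C4 bears two hydrogens and a hydroxyl group, and it is bonded to N8. O7 is bonded to N8 alone. C4 and O7 are therefore both attached to one and the same nitrogen.

B: What does the product look like?

A: It is `C=C(C)[N:8](N)[O:7][CH2:4]O`. The formal charges are gone. N8 has three substituents, and O7 now stands between N8 and C4. The isopropenyl group, the amino group and the hydroxyl group are drawn as they were.

B: Then the list of changes is brief.

A: Two entries. The bond C4-O7 forms. The bond C4-N8 breaks. The hydroxymethyl group moves from nitrogen to the neighbouring oxygen, and the bond between N8 and O7 is kept on both sides of the arrow.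

B: My questions, then. Does the path have an intermediate stop? Where along it does the transition state lie? How do the two changing bonds stand there? How high is the barrier?

A: Some conventions come in ahead of the numbers: by bond order is meant the Wiberg bond order in the IAO basis, by charge the IAO charge. For the energies, the level is B3LYP-D3(BJ)/def2-SVP in the gas phase and the energies are given in electronic energy, unless something else is named; a barrier is counted from the minimum at the reactant end of the path.

B: Begin at the reactant end. How long are the two distances from C4 there?

A: In the calculation, 3% into the stretch of the path in which the bonds change, the electronic energy at B3LYP-D3(BJ)/def2-SVP in the gas phase stands at 11.0 kcal/mol above the minimum at the reactant end of the path; C4-O7 is 2.33 Å long (bond order 0.07), C4-N8 is 1.70 Å long (0.74).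

B: Next the shape of the path as a whole.

A: On that, the path runs in one stage.

B: And the top?

A: Following the computed path, the transition state comes at 55% of the stretch of the path in which the bonds change. At that place C4 has both N8 and O7 as partners, and the thing to look at is its two distances and their bond orders: 55% into the stretch of the path in which the bonds change, the electronic energy at B3LYP-D3(BJ)/def2-SVP in the gas phase stands at 52.1 kcal/mol above the minimum at the reactant end of the path; C4-O7 is 1.97 Å long (bond order 0.32), C4-N8 is 1.94 Å long (0.35).

B: How is that position to be classed?

A: Judged by how far the bond changes have come, the transition state is central.

B: Which of the two bond changes has come further at the saddle point?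

A: C4-N8 is further along than C4-O7 at the transition state. Each change also has its own midpoint: C4-N8 reaches half of its change at 52% of the stretch of the path in which the bonds change, and C4-O7 reaches half of its change at 64% of that stretch.

B: Now the height.

A: The optimised saddle point corresponds to a barrier in electronic energy above the minimum at the reactant end of the path at B3LYP-D3(BJ)/def2-SVP in the gas phase that comes to 52.1 kcal/mol. On the same geometries, the second method yields a barrier in electronic energy above the minimum at the reactant end of the path at ωB97M-V/def2-TZVP//B3LYP-D3(BJ)/def2-SVP in the gas phase that comes to 53.5 kcal/mol.

B: Finish at the product end. What are C4 and its two partners doing there?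

A: Close to the end of the stretch, 99% into the stretch of the path in which the bonds change, the electronic energy at B3LYP-D3(BJ)/def2-SVP in the gas phase stands at 7.0 kcal/mol above the minimum at the reactant end of the path; C4-O7 is 1.48 Å long (bond order 0.88), C4-N8 is 2.12 Å long (0.02).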